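Look at the groups in `O=[C:5]=[CH:3]F.O=[C:7]=[CH:4]F>>O=[C:5]1[C@@H:3](F)[C:7](=O)[C@@H:4]1F`: each molecule carries a fluorine and a hydrogen on its outer carbon, C3 or C4, and a doubly bonded oxygen on its central carbon, C5 or C7. As drawn, from left to right, this step is a [2+2] cycloaddition of two ketenes to a cyclobutane-1,3-dione. The two starting molecules are the same compound, `O=C=CF`, a fluoroketene, and the labels serve to tell the two copies apart. In one copy, `O=[C:5]=[CH:3]F`, C5 stands between the oxygen and C3, with a double bond to each. In the other copy, `O=[C:7]=[CH:4]F`, C7 holds the same place between its oxygen and C4. Neither central carbon bears a hydrogen or a fluorine. C3 and C4 each have a double bond to the neighbouring central carbon, along with their fluorine and hydrogen.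

Two new carbon-carbon bonds are needed. C3-C7 forms between the fluorine-bearing carbon of one molecule and the central carbon of the other. C5-C4 forms between the remaining central carbon and the remaining fluorine-bearing carbon. C3-C5 drops to a single bond, and C4-C7 drops to a single bond. The two carbon-oxygen double bonds remain as drawn, and so do the carbon-fluorine and carbon-hydrogen bonds.

The product, `O=[C:7]1[C@H:3](F)[C:5](=O)[C@H:4]1F`, has a new four-membered ring of carbon atoms, running C5, C3, C7, C4, with carbonyl groups at C5 and C7 on opposite corners. C3 and C4 hold the other two corners, each now bearing a fluorine, a hydrogen and two ring carbons, and each is drawn as a stereocentre.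

Both barriers count from the separated molecules, at B3LYP-D3(BJ)/def2-SVP in the gas phase, with geometries and harmonic frequencies of that level; in this class two molecules meet at the saddle point. Vibrations keep half a quantum each even at absolute zero: the zero-point energy; its change on the way to the saddle point goes into the barrier. The barrier goes from 4.7 kcal/mol in electronic energy to 5.9 kcal/mol with zero-point energy: by +1.2 kcal/mol. Four in five of 99 counted reactions of the class show a correction from +0.7 kcal/mol to +1.7 kcal/mol, median +1.2 kcal/mol. Among these reactions a correction of +1.2 kcal/mol brought the electronic barrier to the one with zero-point energy, within a margin of 0.5 kcal/mol, in at least four cases in five. Here: 4.7 kcal/mol plus 1.2 kcal/mol makes 5.9 kcal/mol, against 5.9 kcal/mol computed: 0.0 kcal/mol apart, inside the margin.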